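`C1CC1C[C:2](=[O:8])[CH2:7][SiH3:6]`

The ketone carbon C2 bears O8 as its carbonyl oxygen, a cyclopropylmethyl group and the methylene carbon C7, and C7 bears the silyl silicon Si6. Read as drawn, the step is `C1CC1C[C:2](=[O:8])[CH2:7][SiH3:6]>>C1CC1C[C:2]([O:8][SiH3:6])=[CH2:7]`. The step drawn here, read from left to right, is a 1,3-shift of a silyl group from carbon to oxygen. Si6-O8 forms and Si6-C7 breaks. C2-O8 drops to a single bond and C7-C2 rises to a double bond. The three-membered ring of the cyclopropylmethyl group stands unchanged on both sides.

From these structures alone, how should the silicon move? The forecaster reasoned that O8 would lie within easy reach of Si6. The forecaster argued that silicon could expand its coordination. The lone pair of O8 would then begin to bind Si6 with Si6-C7 still largely intact. That would put the change in Si6-O8 before the change in Si6-C7.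

What shape should the path have? The forecaster concluded that the path would run in one stage, since both bond changes would pass through a single cyclic saddle with no intermediate. The forecaster expected an exothermic step with silicon only partly transferred at the saddle point. That should place the transition state near the middle of the path.

How high should the barrier be? The forecaster reasoned that the small silyl group would lower it and that the cyclic constraint would push it up.

Now the path itself. Unless something else is named, an energy here is an electronic energy at B3LYP-D3(BJ)/def2-SVP in the gas phase, and a barrier is counted from the minimum at the reactant end of the path. By bond order is meant the Wiberg bond order in the IAO basis, by charge the IAO charge.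

What do the two bonds at Si6 look like on the climb? 49% into the stretch of the path in which the bonds change, the electronic energy at B3LYP-D3(BJ)/def2-SVP in the gas phase stands at 28.8 kcal/mol above the minimum at the reactant end of the path; Si6-O8 is 2.01 Å long (bond order 0.32), Si6-C7 is 2.15 Å long (0.60).

Where does the transition state lie? The transition state lies at 60% of the stretch of the path in which the bonds change.

How high is the climb to it? It comes out as a 27.1 kcal/mol barrier in electronic energy above the minimum at the reactant end of the path at ωB97M-V/def2-TZVP//B3LYP-D3(BJ)/def2-SVP in the gas phase. The path's own profile carries a 31.5 kcal/mol barrier in electronic energy above the minimum at the reactant end of the path at B3LYP-D3(BJ)/def2-SVP in the gas phase. The blind forecast of 28.0 kcal/mol for the barrier in electronic energy above the minimum at the reactant end of the path at B3LYP-D3(BJ)/def2-SVP in the gas phase was 3.5 kcal/mol too low.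

How far have the bonds moved at that saddle? The blind forecast that the transition state would be central holds: the two forming and breaking bonds have made 55% of their change in bond order at the transition state, on average: by that measure (under 40% early, over 60% late) it is central; where it lies on the way, in per cent of the stretch, is another measure.

Do Si6-O8 and Si6-C7 change together or one after the other? Si6-O8 reaches half of its change at 57% of the stretch of the path in which the bonds change; Si6-C7 reaches half of its change at 58% of that stretch. The blind forecast that Si6-O8 would change before Si6-C7 along the path stays open: the calculation does not settle it.

As for the shape of the path, the forecast that the path would run in one stage holds: along the path the bonds change in one stage.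

Then Si6 once more, between O8 and C7: 75% into the stretch of the path in which the bonds change, the electronic energy at B3LYP-D3(BJ)/def2-SVP in the gas phase stands at 26.2 kcal/mol above the minimum at the reactant end of the path; Si6-O8 is 1.83 Å long (bond order 0.61), Si6-C7 is 2.41 Å long (0.19). At 75% of that stretch the path is not yet at its end: the energy there lies 31.8 kcal/mol above the minimum at the product end of the path. The step has a reaction energy in electronic energy between the minima at the two ends of the path at B3LYP-D3(BJ)/def2-SVP in the gas phase that comes to -5.6 kcal/mol.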